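What number is the barrier of the step `CC[C@:9]1(c2ccccn2)[CH2:7][C:4](=O)[O:1]1>>CC[C:9](c1ccccn1)=[CH2:7].O=[C:4]=[O:1]`, given that one saddle point can be quoted in several ways?

The reactant is built around a four-membered ring. Its ring atoms are O1, C4, C7 and C9, with O1 bridging C4 and C9. C9 carries an ethyl group and a pyridyl group, and the ring nitrogen of that group stands next to the carbon attached to C9. C7 is a methylene carbon between C9 and C4. C4 is the carbonyl carbon and carries a doubly bonded oxygen besides O1. Between the two sides of the arrow, C7-C4 breaks and C9-O1 breaks. C7-C9 rises to a double bond, and O1-C4 rises to a double bond. C7 and C9 end up as the alkene carbons of `[CH2:7]=[C:9](CC)c1ccccn1`, with the ethyl and pyridyl groups still on C9, while C4 and O1 leave in `O=C=O`.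

As drawn, from left to right, this step is a loss of carbon dioxide from a beta-lactone ([2+2] cycloreversion to an alkene).

How high does the saddle point of this step stand? Does that height keep one value from one kind of energy to the next? What does it become when the same geometries go to other levels?

Unless something else is named, an energy here is an electronic energy at ωB97M-V/def2-TZVP on geometries from B3LYP-D3(BJ)/def2-SVP in the gas phase, and a barrier is counted from the reactant at its lowest located minimum. The calculation gives the step a 40.1 kcal/mol barrier in electronic energy above the reactant at its lowest located minimum at ωB97M-V/def2-TZVP//B3LYP-D3(BJ)/def2-SVP in the gas phase.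

Zero-point energy is the vibrational energy that a molecule retains even in its lowest vibrational state. With this term included, the step has a 37.9 kcal/mol barrier in electronic energy with zero-point energy above the reactant at its lowest located minimum at ωB97M-V/def2-TZVP//B3LYP-D3(BJ)/def2-SVP in the gas phase. Going from electronic energy to electronic energy with zero-point energy at B3LYP-D3(BJ)/def2-SVP in the gas phase lowers the barrier, counted from the reactant at its lowest located minimum, by 2.3 kcal/mol.

Enthalpy comes next, and the step stands at a 38.2 kcal/mol barrier in enthalpy above the reactant at its lowest located minimum at ωB97M-V/def2-TZVP//B3LYP-D3(BJ)/def2-SVP in the gas phase. Going from electronic energy to enthalpy at B3LYP-D3(BJ)/def2-SVP in the gas phase lowers the barrier, counted from the reactant at its lowest located minimum, by 2.0 kcal/mol.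

Passing to free energy, the calculation arrives at a 37.5 kcal/mol barrier in free energy (harmonic, 1 atm) above the reactant at its lowest located minimum at ωB97M-V/def2-TZVP//B3LYP-D3(BJ)/def2-SVP in the gas phase. Going from electronic energy to free energy (harmonic, 1 atm) at B3LYP-D3(BJ)/def2-SVP in the gas phase lowers the barrier, counted from the reactant at its lowest located minimum, by 2.6 kcal/mol.

The treatment of the low modes is the next choice, and the step then has a 37.6 kcal/mol barrier in free energy (low modes after Grimme, 1 atm) above the reactant at its lowest located minimum at ωB97M-V/def2-TZVP//B3LYP-D3(BJ)/def2-SVP in the gas phase.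

The standard state is the last choice of this kind. Its entry for the harmonic treatment is a 37.5 kcal/mol barrier in free energy (harmonic, 1 M) above the reactant at its lowest located minimum at ωB97M-V/def2-TZVP//B3LYP-D3(BJ)/def2-SVP in the gas phase. With the low modes treated as before, the step has a 37.6 kcal/mol barrier in free energy (low modes after Grimme, 1 M) above the reactant at its lowest located minimum at ωB97M-V/def2-TZVP//B3LYP-D3(BJ)/def2-SVP in the gas phase. Going from electronic energy to free energy (low modes after Grimme, 1 M) at B3LYP-D3(BJ)/def2-SVP in the gas phase lowers the barrier, counted from the reactant at its lowest located minimum, by 2.6 kcal/mol.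

Now the geometries stay untouched and the method of the single-point energy changes. Keeping the structures of the saddle point and of the minima on both sides as B3LYP-D3(BJ)/def2-SVP gave them, the barrier in electronic energy above the reactant at its lowest located minimum in the gas phase is 32.8 kcal/mol at B3LYP-D3(BJ)/def2-SVP, 42.6 kcal/mol at M06-2X/6-31G(d), 38.1 kcal/mol at ωB97X-D/6-311+G(d,p), 38.9 kcal/mol at ωB97X-D/def2-TZVP and 40.1 kcal/mol at ωB97M-V/def2-TZVP.

Each of these levels can be set against the one that produced the geometries. In electronic energy in the gas phase, the change from B3LYP-D3(BJ)/def2-SVP to M06-2X/6-31G(d)//B3LYP-D3(BJ)/def2-SVP raises the barrier, counted from the reactant at its lowest located minimum, by 9.7 kcal/mol. In the same way, in electronic energy in the gas phase, the change from B3LYP-D3(BJ)/def2-SVP to ωB97X-D/6-311+G(d,p)//B3LYP-D3(BJ)/def2-SVP raises the barrier, counted from the reactant at its lowest located minimum, by 5.3 kcal/mol. Likewise, in electronic energy in the gas phase, the change from B3LYP-D3(BJ)/def2-SVP to ωB97X-D/def2-TZVP//B3LYP-D3(BJ)/def2-SVP raises the barrier, counted from the reactant at its lowest located minimum, by 6.1 kcal/mol.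

The step ends with a -11.8 kcal/mol reaction energy in electronic energy between the minima at the two ends of the path at B3LYP-D3(BJ)/def2-SVP in the gas phase. The calculation also gives a -8.0 kcal/mol reaction energy in electronic energy between the minima at the two ends of the path at ωB97M-V/def2-TZVP//B3LYP-D3(BJ)/def2-SVP in the gas phase.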